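The question is how high the barrier of the step `C/[N+:5]([O-:6])=[CH:8]/c1ccc(Cl)cc1.C[C:2]#[C:7]C(F)(F)F>>C[N:5]1[O:6][C:7](C(F)(F)F)=[C:2](C)[C@@H:8]1c1ccc(Cl)cc1` stands and what that figure depends on. C8 carries the chlorophenyl ring and is doubly bonded to N5, which bears a methyl group and O6. Across the triple bond, C2 carries a methyl group and C7 a trifluoromethyl group. As drawn, from left to right, this step is a 1,3-dipolar cycloaddition of a nitrone to an alkyne. C8-C2 and O6-C7 form, C8-N5 drops to a single bond, C2-C7 drops to a double bond, and a ring of five atoms closes.

The forecaster reasoned that the trifluoromethyl group would polarize the triple bond and make C7 the electrophilic end, which is probably mistaken, as that group normally makes the far carbon, C2, the electrophilic one. From its premise the forecaster reasoned that the nucleophilic nitrone oxygen should attack C7. The forecaster thought that the lowered empty orbital of the alkyne would narrow the gap to the filled nitrone orbital. That narrower gap was expected to ease the climb. It reasoned that aryl conjugation at C8 and the two alkyne substituents would raise the barrier again. It also expected a cost for bending the linear alkyne. The forecaster reasoned that exchanging two pi bonds for two sigma bonds would carry the step well downhill. It expected the lost nitrone conjugation and the new ring to offset part of that gain.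

Energies are given in electronic energy at ωB97M-V/def2-TZVP//B3LYP-D3(BJ)/def2-SVP in the gas phase and a barrier is counted from the separated molecules, unless something else is named. The calculation arrives at a 13.4 kcal/mol barrier in electronic energy above the separated molecules at ωB97M-V/def2-TZVP//B3LYP-D3(BJ)/def2-SVP in the gas phase. The blind forecast of 15.0 kcal/mol for the barrier in electronic energy above the separated molecules at ωB97M-V/def2-TZVP//B3LYP-D3(BJ)/def2-SVP in the gas phase was 1.6 kcal/mol too high, which counts as a hit.

The kinds of energy can now be taken in turn. Zero-point energy brings a 14.3 kcal/mol barrier in electronic energy with zero-point energy above the separated molecules at ωB97M-V/def2-TZVP//B3LYP-D3(BJ)/def2-SVP in the gas phase. Enthalpy gives a 13.9 kcal/mol barrier in enthalpy above the separated molecules at ωB97M-V/def2-TZVP//B3LYP-D3(BJ)/def2-SVP in the gas phase. Free energy yields a 27.8 kcal/mol barrier in free energy (harmonic, 1 atm) above the separated molecules at ωB97M-V/def2-TZVP//B3LYP-D3(BJ)/def2-SVP in the gas phase. Treating the low modes after Grimme leads to a 28.4 kcal/mol barrier in free energy (low modes after Grimme, 1 atm) above the separated molecules at ωB97M-V/def2-TZVP//B3LYP-D3(BJ)/def2-SVP in the gas phase.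

A standard state is the reference to which a free energy refers: for dissolved species that is a fixed molar concentration, for gases a fixed pressure. On the molar footing the saddle point stands at a 25.9 kcal/mol barrier in free energy (harmonic, 1 M) above the separated molecules at ωB97M-V/def2-TZVP//B3LYP-D3(BJ)/def2-SVP in the gas phase. The Grimme treatment on that footing gives a 26.5 kcal/mol barrier in free energy (low modes after Grimme, 1 M) above the separated molecules at ωB97M-V/def2-TZVP//B3LYP-D3(BJ)/def2-SVP in the gas phase.

So far every count has started from the separated molecules. The other starting point is the complex of the two partners. From that zero the calculation has a 19.4 kcal/mol barrier in electronic energy above the complex of the two partners at ωB97M-V/def2-TZVP//B3LYP-D3(BJ)/def2-SVP in the gas phase. For the two zeros side by side, counted from the complex of the two partners the barrier in electronic energy at B3LYP-D3(BJ)/def2-SVP in the gas phase is 8.7 kcal/mol higher than counted from the separated molecules. Keep basis-set superposition in mind: with a double-zeta basis, partners that sit close use each other's basis functions, so the complex and the saddle point both come out a few kcal/mol too low relative to the separated molecules.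

Now for where the step leads. The path ends with a -40.5 kcal/mol reaction energy in electronic energy between the minima at the two ends of the path at ωB97M-V/def2-TZVP//B3LYP-D3(BJ)/def2-SVP in the gas phase. The geometry method gives a -34.0 kcal/mol reaction energy in electronic energy between the minima at the two ends of the path at B3LYP-D3(BJ)/def2-SVP in the gas phase. The separate molecules show a -46.3 kcal/mol reaction energy in electronic energy between the separate, relaxed molecules of the two sides at ωB97M-V/def2-TZVP//B3LYP-D3(BJ)/def2-SVP in the gas phase. The blind forecast of -40.0 kcal/mol for the reaction energy in electronic energy between the separate, relaxed molecules of the two sides at ωB97M-V/def2-TZVP//B3LYP-D3(BJ)/def2-SVP in the gas phase was 6.3 kcal/mol too high.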